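`Br[C:6]#[N+:7][O-:4].CCN(C)[C:1]#[N:3]>>CCN(C)[c:1]1[o:4][n:7][c:6](Br)[n:3]1`

`Br[C:6]#[N+:7][O-:4].CC(C)N(C)[C:1]#[N:3]>>CC(C)N(C)[c:1]1[o:4][n:7][c:6](Br)[n:3]1`

One class holds both reactions shown: taken from left to right as drawn, either one is a 1,3-dipolar cycloaddition of a nitrile oxide to a cyano group.

One thing separates the two drawings: the ethyl member has an ethyl group on the amine nitrogen where the isopropyl member has an isopropyl group. Each left-hand side holds two molecules. One is common to both members, the bromine-bearing nitrile oxide `[O-:4][N+:7]#[C:6]Br`: C6 carries the bromine and is triple-bonded to N7, and N7 carries O4. As drawn, N7 has a formal plus charge and O4 a formal minus charge. The other molecule is an amine whose nitrogen bears a methyl group, the changed group and a cyano group, C1 triple-bonded to N3. Each right-hand side holds one molecule, with a five-membered ring made of C1, O4, N7, C6 and N3. Bromine stands on C6 and the amine nitrogen on C1. The new bonds are C6-N3 and O4-C1. C6-N7 and N3-C1 are triple bonds on the left-hand side and double bonds in the ring, and the formal charges are gone. No bond is lost outright. The changed group sits further off on both sides: it stands on the amine nitrogen, and that nitrogen is bonded to C1, the cyano carbon on the left-hand side and a ring carbon on the right-hand side.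

Reaction energies are ranked with their signs, the more negative being the lower, and not ranked at 1.0 kcal/mol or less apart; the same structures, optimised at B3LYP-D3(BJ)/def2-SVP, are used for both kinds of energy, and the harmonic frequencies come from that level; a reaction energy is, for both members, the difference between the separate, relaxed molecules of the two sides, left-hand side subtracted from right-hand side; the level B3LYP-D3(BJ)/def2-SVP and the gas phase are common to the four reaction energies; each free energy is that of ideal gases at 1 atm and 298.15 K; both reactions join two molecules into one; the entropy lost with the free motion of two molecules enters only the free energy, with a plus sign.

For the reaction energy in electronic energy the calculation returns -70.6 kcal/mol for the ethyl member and -69.3 kcal/mol for the isopropyl member: the ethyl member is lower in reaction energy by 1.3 kcal/mol.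

The ethyl member has a reaction energy of -53.2 kcal/mol in free energy, the isopropyl member one of -52.4 kcal/mol, 0.8 kcal/mol from each other: no lower member is named.

Run the isopropyl member's reaction forwards and the ethyl member's backwards, on paper: the energy of that exchange is the isopropyl member's reaction energy less the ethyl member's.

Between electronic energy and free energy the shifts in reaction energy are +17.4 kcal/mol for the ethyl member, +16.9 kcal/mol for the isopropyl member; with its sign, the difference is +1.3 kcal/mol before and +0.8 kcal/mol after the change, 0.5 kcal/mol apart.

From 45 reactions of this class 60 pairs were formed and counted: by size, reaction energies shift by 17.7 kcal/mol in the median and differences change by 0.5 kcal/mol; eight in ten differences change by no more than 1.3 kcal/mol; a lower member can be named in electronic energy in 39 pairs: in free energy the same member is lower in 31, the other in none, and the call is too close in 8; this pair is one of the pairs counted for the class.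

If a pair is a new one of this class, the difference in free energy can be put equal to the one in electronic energy, a rule that is off by 1.3 kcal/mol or less eight times out of ten; the ranking is kept in 31 of 39 ranked pairs; single reaction energies are shifted at least twice as much, 17.7 kcal/mol against 0.5 kcal/mol in the median; the counts compare one setting with the other and give no verdict on the harmonic treatment.

Held against that rule, this pair's difference changes by 0.5 kcal/mol, within the rule's 1.3 kcal/mol; the ranking that can be given in electronic energy, with the ethyl member lower, is too close to call in free energy.

How often such an estimate holds was counted on some computed cases of the class; for further cases it may hold less often.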